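`C=C[C:8]#[N+:5][O-:4].C/[N:3]=[CH:7]/CC(F)F>>C=C[C:8]1=[N:5][O:4][C@H:7](CC(F)F)[N:3]1C`

`Cl[C:8]#[N+:5][O-:4].C/[N:3]=[CH:7]/CC(F)F>>C[N:3]1[C:8](Cl)=[N:5][O:4][C@@H:7]1CC(F)F`

The two reactions drawn here belong to one class: read from left to right, each is a 1,3-dipolar cycloaddition of a nitrile oxide to an imine.

The single change between the two structures is the group on C8 of the nitrile oxide: the vinyl member has a vinyl group there, the chloro member a chlorine atom. The rest of that molecule is the same in both: C8 is triple-bonded to N5, which carries a formal positive charge, and N5 is bonded to O4, which carries a formal negative charge. The imine partner is also the same in both members. Its N3 bears a methyl group and is double-bonded to C7, and C7 bears one hydrogen and a difluoroethyl group. In both reactions C8-N3 forms and O4-C7 forms, and no bond breaks. C8-N5 drops to a double bond, and N3-C7 drops to a single bond. C8 is an atom that takes on a new bond, so the changed group sits directly on a reacting atom. Each product is a five-membered ring of C8, N5, O4, C7 and N3. On that ring, C8 still holds the vinyl group or the chlorine atom, N3 the methyl group and C7 the difluoroethyl group.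

The geometries come from B3LYP-D3(BJ)/def2-SVP for both levels; a barrier means, for both members, the height above the separated molecules; every barrier below is an electronic energy in the gas phase; at 1.0 kcal/mol or less a gap counts as too close to call.

At M06-2X/def2-TZVP the calculation gives 9.9 kcal/mol for the vinyl member and 8.4 kcal/mol for the chloro member; the gap is 1.5 kcal/mol, and the lower barrier is the chloro member's.

The vinyl member's barrier stands at 7.8 kcal/mol and the chloro member's at 6.2 kcal/mol at ωB97M-V/def2-TZVP; the gap is 1.6 kcal/mol, and the lower barrier is the chloro member's.

The vinyl member's barrier moves by -2.1 kcal/mol from M06-2X/def2-TZVP to ωB97M-V/def2-TZVP, the chloro member's by -2.2 kcal/mol; the chloro member's barrier less the vinyl member's makes a gap of -1.5 kcal/mol before the change and of -1.6 kcal/mol after, a move of 0.1 kcal/mol.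

Over 79 counted pairs, made of 66 reactions of this class, the same change of level moves a barrier by 2.6 kcal/mol in the median and a pair's gap by 0.7 kcal/mol, sizes without sign; eight of ten gaps move by 1.0 kcal/mol or less; counted over the 63 pairs whose gap is called at M06-2X/def2-TZVP: the same order at ωB97M-V/def2-TZVP in 55, the other order in none, too close to call in 8; the count takes in this pair too.

Should a further pair of this class come up, the gap at M06-2X/def2-TZVP carries over to ωB97M-V/def2-TZVP as it is, within 1.0 kcal/mol in eight cases of ten; a barrier by itself moves by 2.6 kcal/mol in the median, at least twice as far as a gap (0.7 kcal/mol); these numbers are on the change of level alone, not on how true either level is.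

For this pair the gap's move is 0.1 kcal/mol: within the 1.0 kcal/mol that covers eight cases of ten; the order of the two holds, with the chloro member the lower at M06-2X/def2-TZVP as at ωB97M-V/def2-TZVP.

How often such an estimate holds was counted on some computed cases of the class; for further cases it may hold less often.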